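Start with what the drawing gives you. In `c1ccc([C:4]#[N+:3][CH2-:9])cc1` a phenyl ring sits on C4, N3 stands next to C4, and C9 at the other end is a bare methylene carbon with the formal negative charge. Now take `O=C[CH:6]=[CH2:1]`. Its double bond is C6-C1, C6 carries the aldehyde group, and C1 is an unsubstituted methylene end.

How can these two molecules meet? C4 and C9 must each find a carbon of the double bond, and you have two ways to pair them. One route, the substituted carbon at substituted carbon path, is `c1ccc([C:4]#[N+:3][CH2-:9])cc1.O=C[CH:6]=[CH2:1]>>O=C[C@@H:6]1[C:4](c2ccccc2)=[N:3][CH2:9][CH2:1]1`, where C4-C6 and C9-C1 form. The other, the substituted carbon at unsubstituted carbon path, is `c1ccc([C:4]#[N+:3][CH2-:9])cc1.O=C[CH:6]=[CH2:1]>>O=C[C@@H:6]1[CH2:9][N:3]=[C:4](c2ccccc2)[CH2:1]1`, where C4-C1 and C9-C6 form. On each path two carbon-carbon bonds form and none is drawn as breaking, N3-C4 drops from a triple to a double bond, and C6-C1 drops to a single bond. Each product ring has five atoms. What differs between the products? In one, C4 and C6 are ring neighbours; in the other, C1 stands between them.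

What would you expect from the structures alone? The forecaster reasoned that C4 would behave as the strongly nucleophilic, carbene-like end of its molecule. It reasoned that C1 would be the electrophilic carbon of the double bond. A forming C4-C1 bond should join the two best matched carbons, and the aldehyde-bearing C6 should pair with the slim C9. The forecaster thought that a forming C4-C6 bond would bring the phenyl ring up against the aldehyde group, and that the electronic match would be worse there too. The forecaster expected that the substituted carbon at unsubstituted carbon path would have the lower barrier.

Energies are given in electronic energy at ωB97M-V/def2-TZVP//B3LYP-D3(BJ)/def2-SVP in the gas phase and a barrier is counted from the separated molecules, unless something else is named. As to the two barriers, the blind forecast that the substituted carbon at unsubstituted carbon path would have the lower barrier does not hold: the barrier in electronic energy above the separated molecules at ωB97M-V/def2-TZVP//B3LYP-D3(BJ)/def2-SVP in the gas phase on the substituted carbon at unsubstituted carbon path, -1.0 kcal/mol, and that on the substituted carbon at substituted carbon path, -1.7 kcal/mol, are about the same.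

What do the two transition states look like? In the calculation both have the aldehyde's carbonyl group s-trans to the C6-C1 double bond. The bond orders are of Wiberg's kind, in the IAO basis and the charges are IAO charges, at B3LYP-D3(BJ)/def2-SVP. The transition state is early in both paths. Take the new bonds one pairing at a time. C4-C6 has covered 13% of the way to its product bond order at the transition state of the substituted carbon at substituted carbon path, and C9-C1 has covered 22% of the way to its product bond order. On the other pairing, C4-C1 has covered 21% of the way to its product bond order at the transition state of the substituted carbon at unsubstituted carbon path, and C9-C6 has covered 11% of the way to its product bond order.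

How far apart are the two barriers, then? The barrier in electronic energy above the separated molecules at ωB97M-V/def2-TZVP//B3LYP-D3(BJ)/def2-SVP in the gas phase of the substituted carbon at substituted carbon path and that of the substituted carbon at unsubstituted carbon path lie 0.7 kcal/mol apart, which counts as about the same. The substituted carbon at substituted carbon path and the substituted carbon at unsubstituted carbon path lie too close to name a winner.

Where can you still tell the two transition states apart? Look at the charges, atom by atom. Start with C4: the charge on C4 at the transition state of the substituted carbon at unsubstituted carbon path, 0.03 e, is more negative than that at the transition state of the substituted carbon at substituted carbon path, 0.06 e. Then comes C9, the other reacting carbon of `[CH2-:9][N+:3]#[C:4]c1ccccc1`: the charge on C9 at the transition state of the substituted carbon at substituted carbon path, -0.26 e, is more negative than that at the transition state of the substituted carbon at unsubstituted carbon path, -0.23 e. Next, you turn to the carbons of the double bond. The calculation has C6 with a charge of -0.20 e at the transition state of the substituted carbon at substituted carbon path and C1 with a charge of -0.27 e. The rival pairing shows C6 with a charge of -0.23 e at the transition state of the substituted carbon at unsubstituted carbon path and C1 with a charge of -0.25 e.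

And what about the two ring products? The reaction energy in electronic energy between the separate, relaxed molecules of the two sides at ωB97M-V/def2-TZVP//B3LYP-D3(BJ)/def2-SVP in the gas phase on the substituted carbon at unsubstituted carbon path, -77.0 kcal/mol, is lower than that on the substituted carbon at substituted carbon path, -75.7 kcal/mol.

What do the barriers look like on a second reckoning? The barrier in electronic energy above the separated molecules at B3LYP-D3(BJ)/def2-SVP in the gas phase on the substituted carbon at substituted carbon path, -6.2 kcal/mol, is lower than that on the substituted carbon at unsubstituted carbon path, -4.6 kcal/mol.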